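What does the barrier of the step `Br[C:2]#[N+:8][O-:1].CCO[C:9](C)=[CH2:4]>>CCO[C@@:9]1(C)[O:1][N:8]=[C:2](Br)[CH2:4]1` amount to, and how does its number change with the kind of energy?

Two new bonds have to be made, C2-C4 and O1-C9, and no bond is drawn as breaking. C4-C9 drops to a single bond. C2-N8 goes from the triple bond of the drawing to a double bond. The bromine stays on C2, and the ethoxy and methyl groups stay on C9. O1, N8, C2, C4 and C9 make up a five-membered ring in the product, with C4 as its methylene carbon. The step drawn here, read from left to right, is a 1,3-dipolar cycloaddition of a nitrile oxide to an alkene.

Two questions are open. How high does the saddle point stand above the two separated molecules? And how far does that height move from one kind of energy to the next?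

Throughout, energies are given in electronic energy at ωB97M-V/def2-TZVP//B3LYP-D3(BJ)/def2-SVP in the gas phase and a barrier is counted from the separated molecules, unless something else is named. On that footing the calculation places the saddle point at an 11.6 kcal/mol barrier at ωB97M-V/def2-TZVP//B3LYP-D3(BJ)/def2-SVP in the gas phase, in electronic energy, above the separated molecules. This bare electronic figure is the starting point for everything below.

Zero-point energy is the first correction. With it comes an 11.9 kcal/mol barrier at ωB97M-V/def2-TZVP//B3LYP-D3(BJ)/def2-SVP in the gas phase, in electronic energy with zero-point energy, above the separated molecules. At B3LYP-D3(BJ)/def2-SVP in the gas phase, electronic energy with zero-point energy in place of electronic energy moves the barrier, counted from the separated molecules, by 0.3 kcal/mol: the two values count as about the same.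

Enthalpy is the next kind, and here the saddle point stands at an 11.4 kcal/mol barrier at ωB97M-V/def2-TZVP//B3LYP-D3(BJ)/def2-SVP in the gas phase, in enthalpy, above the separated molecules. At B3LYP-D3(BJ)/def2-SVP in the gas phase, enthalpy in place of electronic energy moves the barrier, counted from the separated molecules, by 0.2 kcal/mol: the two values count as about the same.

Free energy comes next, with every vibration treated as harmonic. The climb comes out as a 23.4 kcal/mol barrier at ωB97M-V/def2-TZVP//B3LYP-D3(BJ)/def2-SVP in the gas phase, in free energy (harmonic, 1 atm), above the separated molecules. At B3LYP-D3(BJ)/def2-SVP in the gas phase, free energy (harmonic, 1 atm) in place of electronic energy raises the barrier, counted from the separated molecules, by 11.8 kcal/mol.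

The treatment of low modes after Grimme places the entropy of each vibration between that of a harmonic oscillator and that of a free rotor, the softer the vibration the closer to the rotor, while zero-point energy and enthalpy stay harmonic. With that treatment the saddle point stands at a 23.7 kcal/mol barrier at ωB97M-V/def2-TZVP//B3LYP-D3(BJ)/def2-SVP in the gas phase, in free energy (low modes after Grimme, 1 atm), above the separated molecules.

The last choice is the standard state. With harmonic vibrations the climb becomes a 21.5 kcal/mol barrier at ωB97M-V/def2-TZVP//B3LYP-D3(BJ)/def2-SVP in the gas phase, in free energy (harmonic, 1 M), above the separated molecules. With the low modes after Grimme it becomes a 21.8 kcal/mol barrier at ωB97M-V/def2-TZVP//B3LYP-D3(BJ)/def2-SVP in the gas phase, in free energy (low modes after Grimme, 1 M), above the separated molecules.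

That leaves the end of the path, where the ring has closed. The step shows a reaction energy of -59.4 kcal/mol at ωB97M-V/def2-TZVP//B3LYP-D3(BJ)/def2-SVP in the gas phase, in electronic energy, between the minima at the two ends of the path. The same step shows a reaction energy of -49.4 kcal/mol at B3LYP-D3(BJ)/def2-SVP in the gas phase, in electronic energy, between the minima at the two ends of the path.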